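`CC(=O)c1ccc([C:3]2=[CH:6][CH2:7][CH2:2]2)cc1>>CC(=O)c1ccc([C:3]([CH:6]=[CH2:7])=[CH2:2])cc1`

`O=C(C(F)(F)F)[C:3]1=[CH:6][CH2:7][CH2:2]1>>O=C(C(F)(F)F)[C:3]([CH:6]=[CH2:7])=[CH2:2]`

The two reactions shown share their class: either one, taken from left to right as drawn, is an electrocyclic ring opening of a cyclobutene.

The four carbons C2, C3, C6 and C7 and the changes among them are the same in the 4-acetylphenyl member and in the trifluoroacetyl member. Each left-hand side holds a four-membered carbon ring with one substituent. In that ring, C3 is doubly bonded to C6, C6 is singly bonded to C7, C7 to C2, and C2 back to C3. Each right-hand side holds an open chain that runs C2, C3, C6, C7, with a double bond at either end. C7-C2 breaks. C6-C3 drops to a single bond. C7-C6 rises to a double bond, and C3-C2 rises to a double bond. The group that differs between the members stands on C3 on both sides of each reaction: on an atom whose bonds change, and next to C2 and C6. In the 4-acetylphenyl member, a benzene ring is attached to C3 through one of its carbons, and the acetyl group stands on the ring carbon para to that attachment, further off from the changing bonds. In the trifluoroacetyl member, a carbonyl carbon is attached to C3, and that carbonyl carbon also carries a trifluoromethyl group.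

For both members the reaction energy is taken between the reactant and the product, each at its lowest located minimum, right-hand side less left-hand side; the same structures, those optimised in the gas phase, are used in both media; a difference of 1.0 kcal/mol or less is too close to call; above that, the lower reaction energy is the more negative or less positive one; what is compared throughout is the electronic reaction energy at B3LYP-D3(BJ)/def2-SVP. The reaction energies in the gas phase are -5.6 kcal/mol (the 4-acetylphenyl member) and -4.3 kcal/mol (the trifluoroacetyl member): the 4-acetylphenyl member is lower in reaction energy by 1.3 kcal/mol. In a conductor-like polarizable continuum model of toluene, -5.8 kcal/mol is computed as the reaction energy of the 4-acetylphenyl member, -4.1 kcal/mol as that of the trifluoroacetyl member, so that the 4-acetylphenyl member lies 1.7 kcal/mol lower. The difference, the trifluoroacetyl member's reaction energy less the 4-acetylphenyl member's, is what a formal exchange would cost or give: the trifluoroacetyl member's reaction forwards together with the 4-acetylphenyl member's backwards. The 4-acetylphenyl member's reaction energy shifts by -0.2 kcal/mol between the gas phase and the conductor-like model of toluene; the trifluoroacetyl member's shifts by +0.2 kcal/mol; with its sign, the difference is +1.3 kcal/mol before and +1.7 kcal/mol after the change, 0.4 kcal/mol apart. Within the class (177 counted pairs from 120 reactions), 0.2 kcal/mol is the median size of a difference's change, 0.4 kcal/mol that of a reaction energy's shift; in eight pairs out of ten the change is 0.4 kcal/mol or less; ranking is possible in the gas phase for 114 pairs: in the conductor-like model of toluene the ranking comes out the same in 108, opposite in none, too close to call in 6; this pair was itself counted. If a further pair from the class is to be judged, estimate the difference in the conductor-like model of toluene by the one in the gas phase; eight times out of ten the two lie within 0.4 kcal/mol; of the 114 ranked pairs the ranking survives in 108; for a single reaction energy the median shift is 0.4 kcal/mol, two times the difference's 0.2 kcal/mol or more; what is measured is the change of medium, not the error of the continuum model. This pair: a change of 0.4 kcal/mol in the difference, within the 0.4 kcal/mol that covers eight pairs in ten; in the gas phase as in the conductor-like model of toluene, the lower reaction energy belongs to the 4-acetylphenyl member.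

How often such an estimate holds was counted on some computed cases of the class; for further cases it may hold less often.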